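What can the drawing settle on its own? The reaction is `CC(=O)O/[CH:2]=[CH:5]\[CH:6]=[CH2:8].c1coc([CH:9]=[O:3])n1>>CC(=O)O[C@@H:2]1[CH:5]=[CH:6][CH2:8][C@@H:9](c2ncco2)[O:3]1`. The diene `[CH2:8]=[CH:6]/[CH:5]=[CH:2]\OC(C)=O` bears an ester oxygen on C2, and its other end, C8, is a methylene end. The partner `[O:3]=[CH:9]c1ncco1` is an aldehyde: C9 is its carbonyl carbon, O3 its carbonyl oxygen, and the oxazol-2-yl group stands on C9. The second member has `[O:3]=[CH:9]C(F)F` in that place, with a difluoromethyl group on C9 and all else alike. C8-C9 forms and C2-O3 forms, so a ring of six atoms closes. The one change sits directly on an atom that gains a bond.

What should that change do? The forecaster reasoned that the difluoromethyl group would withdraw electron density by induction alone and make C9 very electrophilic. It expected no conjugation to be sacrificed as C9 changes from planar to tetrahedral. The oxazol-2-yl group should also activate the aldehyde, but its conjugation with the carbonyl would be lost as C9 pyramidalizes. The forecaster concluded that the difluoromethyl aldehyde would have the lower barrier, and it guessed a size for the gap as well.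

The setting, unless another is named: electronic energy, ωB97M-V/def2-TZVP//B3LYP-D3(BJ)/def2-SVP, the gas phase, with a barrier measured from the separated molecules. On the direction of the effect, the blind forecast that the difluoromethyl member would have the lower barrier holds: the barrier in electronic energy above the separated molecules at ωB97M-V/def2-TZVP//B3LYP-D3(BJ)/def2-SVP in the gas phase for the oxazol-2-yl member, 22.9 kcal/mol, is higher than that for the difluoromethyl member, 19.1 kcal/mol. The blind forecast of 2.5 kcal/mol for the gap by which the difluoromethyl member would lie below the other, both barriers taken in electronic energy above the separated molecules at ωB97M-V/def2-TZVP//B3LYP-D3(BJ)/def2-SVP in the gas phase, came out 1.3 kcal/mol too small, which counts as a hit.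

How wide is the gap itself, stated from one member to the other? The barrier in electronic energy above the separated molecules at ωB97M-V/def2-TZVP//B3LYP-D3(BJ)/def2-SVP in the gas phase of the oxazol-2-yl member lies 3.8 kcal/mol above that of the difluoromethyl member. And at the level that supplied the geometries? The barrier in electronic energy above the separated molecules at B3LYP-D3(BJ)/def2-SVP in the gas phase for the difluoromethyl member, 12.4 kcal/mol, is lower than that for the oxazol-2-yl member, 18.4 kcal/mol.

Next, what has to be known about each transition state? By bond order is meant the Wiberg bond order in the IAO basis, by charge the IAO charge, at B3LYP-D3(BJ)/def2-SVP. The change stands on C9. The bond to inspect there is C8-C9, along with the charges on C8, C2 and C9. The two members are about the same in the share of its change in bond order that C8-C9 has made, the charge on C8, the charge on C2 and the charge on C9, all at the transition state.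

That leaves the other new bond, C2-O3, which joins the carbonyl oxygen to the carbon bearing the ester oxygen. The share of its change in bond order that C2-O3 has made at the transition state of the difluoromethyl member, 28%, is smaller than that at the transition state of the oxazol-2-yl member, 38%. How do the two new bonds stand to each other in the difluoromethyl member? At the transition state of the difluoromethyl member, C2-O3 is less advanced than C8-C9. What charge does the oxygen of the new bond carry in each member? The charge on O3 at the transition state of the oxazol-2-yl member, -0.45 e, is more positive than that at the transition state of the difluoromethyl member, -0.48 e.

And where does each step end? The reaction energy in electronic energy between the separate, relaxed molecules of the two sides at ωB97M-V/def2-TZVP//B3LYP-D3(BJ)/def2-SVP in the gas phase for the oxazol-2-yl member, -33.5 kcal/mol, is higher than that for the difluoromethyl member, -39.1 kcal/mol.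

Does the barrier go along with the share of change made by C2-O3? In this pair the lower barrier in electronic energy above the separated molecules at ωB97M-V/def2-TZVP//B3LYP-D3(BJ)/def2-SVP in the gas phase goes with the smaller share of its change in bond order that C2-O3 has made at the transition state.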